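The ring of atoms in which the bonds change is drawn in this reaction: `N[CH:6]1[NH:4][C:1](=O)[CH2:7]1>>N[CH:6]=[CH2:7].O=[C:1]=[NH:4]`. A carbon-carbon bond breaks, a carbon-nitrogen bond breaks, a carbon-carbon single bond becomes a double bond and a carbon-nitrogen single bond becomes a double bond: this pattern the step shares with the other members of its class, steps that start from one molecule, all from two public data sets, all recomputed at one level. Of a structure only the changing bonds, and which of them have an atom in common, decide on membership; 9 non-hydrogen atoms is the largest member's size.

What is the reactant? It is `N[CH:6]1[CH2:7][C:1](=O)[NH:4]1`, a cyclic amide with four ring atoms: C1, N4, C6 and C7. C1 is joined to N4 and C7, and C6 is joined to N4 and C7.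

What sits on these atoms? C1 is the carbonyl carbon and carries the oxygen. N4 carries one hydrogen and C7 two. C6 carries one hydrogen and the amino group: its two nitrogen neighbours are N4 and the amino nitrogen.

Which bonds are lost? C7-C1 breaks and C6-N4 breaks. These two ring bonds share no atom, and one molecule gives two. At the saddle point the reacting atoms C1, N4, C6 and C7 form a ring of four atoms.

What is new in the products? They are `[CH2:7]=[CH:6]N` and `[NH:4]=[C:1]=O`. C6-C7 rises to a double bond, and C6 now bears the amino group and one hydrogen, C7 two hydrogens. N4-C1 rises to a double bond, and C1 now bears two double bonds, one to N4 and one to the oxygen, while N4 bears one hydrogen.

The two barriers are taken from the minimum at the reactant end of the path; one level serves throughout, B3LYP-D3(BJ)/def2-SVP, for geometries and harmonic frequencies too; free energies are for an ideal gas at 1 atm, 298.15 K; in this class one molecule passes through the saddle point. To reach a free energy of activation the electronic barrier is corrected for zero-point energy, for thermal enthalpy and, through minus the temperature times its change, for entropy. In free energy the barrier of this step reads 28.1 kcal/mol, in electronic energy 30.4 kcal/mol: they differ by the correction, -2.3 kcal/mol. -0.7 kcal/mol is the entropy term by itself: translation and nearly all rotation of the single molecule carry through to the saddle point unchanged. Among 77 steps of this class the correction runs from -4.7 kcal/mol to -2.2 kcal/mol in four cases of five, with -3.5 kcal/mol as its median; the step told here lies inside that range. With 3.5 kcal/mol taken off, the electronic barrier met the barrier in free energy within 1.3 kcal/mol in at least four of five counted steps; the same serves for a further step of the class. Tried on this step: 30.4 kcal/mol with 3.5 kcal/mol taken off comes to 26.9 kcal/mol; the calculation gives 28.1 kcal/mol: 1.2 kcal/mol off, inside the margin.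

How often such an estimate holds was counted on some computed cases of the class; for further cases it may hold less often.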